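The bonds to make and break are read from the step itself, `COc1ccc([C:4]([N-:1][N+:9]#[C:7]C)=[O:2])cc1>>COc1ccc(-[c:4]2[n:1][n:9][c:7](C)[o:2]2)cc1`: C7-O2 has to be made, and no bond has to be broken.

The step drawn here, read from left to right, is a ring closure of an N-acyl nitrile imine to a 1,3,4-oxadiazole.

What stands on the left? The reactant is an open chain that carries two opposite formal charges, the plus on N9 and the minus on N1. C7 bears a methyl group and is triply bonded to N9. N9 is bonded to N1, and N1 to the carbonyl carbon C4. C4 is doubly bonded to O2 and bears a para-methoxyphenyl group. N1 and N9 carry no group beyond their neighbours in the chain.

What stands on the right? The product is a neutral five-membered ring with two substituents, a methyl group and a para-methoxyphenyl group. Its ring atoms run C4, N1, N9, C7, O2, and O2 is the link between the two carbons.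

What becomes of the bonds next to the new one? C4-O2 drops to a single bond. N1-C4 rises to a double bond. C7-N9, triple on the left, is a double bond on the right when the ring is written with alternating bonds.

One set of geometries, optimised at B3LYP-D3(BJ)/def2-SVP, serves both levels; each reaction energy is taken between the reactant and the product, each at its lowest located minimum; electronic energies in the gas phase are used throughout.

This step's reaction energy is -32.1 kcal/mol at B3LYP-D3(BJ)/def2-SVP and -31.9 kcal/mol at B3LYP-D3(BJ)/def2-TZVP, a shift of +0.2 kcal/mol.

Among the 134 steps counted for this class, the same change of level shifts the reaction energy by +0.9 kcal/mol in the median, by +0.1 kcal/mol to +1.4 kcal/mol in eight of ten; among those counted, this step lies inside that span.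

Given a further step of the class, the reaction energy at B3LYP-D3(BJ)/def2-TZVP is estimated as the one at B3LYP-D3(BJ)/def2-SVP plus 0.9 kcal/mol; the margin is 0.8 kcal/mol, that span's farthest reach from its median; it is the shift's spread that the margin measures: how near either level comes to the true value is another matter.

Applied to this step, the rule turns -32.1 kcal/mol into -31.2 kcal/mol (plus 0.9 kcal/mol); at B3LYP-D3(BJ)/def2-TZVP the calculation gives -31.9 kcal/mol, 0.7 kcal/mol away, inside the margin. For steps of this kind the more reliable ωB97M-V/def2-TZVP puts the reaction energy about 10 kcal/mol lower than B3LYP-D3(BJ)/def2-TZVP does, which would make it about -42 kcal/mol for this step.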